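Start with what sits at the reacting atoms: a chlorine and a methoxy group on one carbon, a para-nitrophenyl ring on one silicon, in `C[O:3][C:4]Cl.O=[N+]([O-])c1ccc([SiH3:6])cc1>>C[O:3][C@@H:4](Cl)[SiH2:6]c1ccc([N+](=O)[O-])cc1`. As drawn, from left to right, this step is an insertion of a singlet carbene into the Si-H bond of a hydrosilane.

What is each molecule? On the left you have two. The first, `C[O:3][C:4]Cl`, is the carbene: its reacting carbon is C4, which carries no hydrogen and has just two bonds as drawn, and O3 is the atom that ties the methoxy group to it. The second, `O=[N+]([O-])c1ccc([SiH3:6])cc1`, is the hydrosilane: its reacting silicon is Si6, and H6 is one of the three hydrogens on it. The nitro group stands para to Si6 on the benzene ring, with a formal positive charge on its nitrogen and a formal negative charge on one of its oxygens. On the right you have a single molecule, `CO[C@@H](Cl)[SiH2]c1ccc([N+](=O)[O-])cc1`.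

Which bonds are new? C4-Si6 forms, and C4-H6 forms. Which bond is gone? Si6-H6 breaks. Now count the bonds at the two reacting atoms. C4 has two on the left and four on the right, and it is drawn as a stereocentre with one configuration. Si6 has four on both sides: its bond to H6 on the left gives way to its bond to C4 on the right.

Throughout this class two molecules become one; the level is B3LYP-D3(BJ)/def2-SVP in the gas phase, for geometries and harmonic frequencies too; a reaction energy here is the product side's energy less the reactant side's, taken between the separate, relaxed molecules of the two sides; the free energies refer to 298.15 K and to ideal gases at 1 atm each; by the entropy term is meant minus the temperature times the step's change of entropy: plus where entropy falls, minus where it rises. For this step the calculation gives a reaction energy of -64.0 kcal/mol in electronic energy and of -46.3 kcal/mol in free energy: its correction is +17.7 kcal/mol. The entropy term, taken alone, is +13.5 kcal/mol: joining two molecules into one turns translation and rotation into vibration; the rest of the correction, +4.2 kcal/mol, is zero-point energy and thermal enthalpy. Across all classes, over 30,148 computed steps in which two molecules become one (none larger than 28 non-hydrogen atoms), the correction has a median of +18.1 kcal/mol, and four in five lie between +16.0 kcal/mol and +19.8 kcal/mol; for a similar step of a class not counted here the rule by the count of molecules says: add 18.1 kcal/mol to its electronic reaction energy; margin 2.1 kcal/mol. The margin is too narrow for some kinds of joining, though, whose correction is only about 15 kcal/mol. Narrowed to this class (41 counted steps) the median correction is +16.6 kcal/mol and four in five fall between +15.4 kcal/mol and +18.3 kcal/mol; this step's own correction lies inside that range. To estimate the reaction energy in free energy of a further step of this class, add 16.6 kcal/mol to its electronic reaction energy and allow a margin of 1.7 kcal/mol, that range's farthest reach from its median, which covers at least four in five of the counted steps; the margins told here describe the correction's spread, not the reaction energy's accuracy. This step by the count of molecules: -45.9 kcal/mol, against -46.3 kcal/mol from the calculation, a gap of 0.4 kcal/mol, inside the count's margin of 2.1 kcal/mol. The class's rule yields -64.0 kcal/mol plus 16.6 kcal/mol, that is -47.4 kcal/mol, and leaves 1.1 kcal/mol to the computed -46.3 kcal/mol: inside the class's margin of 1.7 kcal/mol; on this step the rule by the count of molecules is the closer of the two.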